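Which bonds have to be made and which broken, atom by atom, in `CN(C)[C@@H]1C[C@H:9]2[N:5]=[N:6][C@:7]1(C)[N:1]=[N:4]2>>CN(C)[C@@H]1C[CH:9]=[N:5][N:6]=[C:7]1C.[N:4]#[N:1]`?

As drawn, from left to right, this step is a retro-Diels-Alder loss of dinitrogen from the bridged adduct of an azine and an alkene or allene.

On the left stands one molecule, `CN(C)[C@@H]1C[C@H:9]2[N:5]=[N:6][C@:7]1(C)[N:1]=[N:4]2`: two bridgehead carbons, C7 and C9, joined by three bridges of two atoms each, one bridge being N1 and N4, one N5 and N6, and one a pair of carbons. On the right stand two molecules. One is dinitrogen, `[N:4]#[N:1]`. The other is `C[C:7]1=[N:6][N:5]=[CH:9]C[C@H]1N(C)C`, a six-membered ring of four carbons and two nitrogens. C7-N1 breaks and N4-C9 breaks, and the bridge of N1 and N4 leaves as the small molecule. No pair of atoms that is unbonded on the left is bonded on the right: what is new on the product side lies in bonds already present. C7-N6 rises to a double bond, and C9-N5 rises to a double bond. N5-N6 drops to a single bond. N1-N4, drawn double on the left, is the triple bond of dinitrogen on the right. The two carbons that give up nitrogen carry different things: a methyl group on C7, a hydrogen on C9. A dimethylamino group stands one carbon along from C7. C7 and C9 are drawn as stereocentres on the left and carry no stereo mark on the right.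

The level is B3LYP-D3(BJ)/def2-SVP in the gas phase, for geometries and harmonic frequencies too; both reaction energies are taken between the separate, relaxed molecules of the two sides, the reactant side's energy being taken off the product side's; in this class one molecule becomes two; 298.15 K, every species an ideal gas at 1 atm. A correction of -15.2 kcal/mol leads from this step's reaction energy of -32.0 kcal/mol in electronic energy to -47.2 kcal/mol in free energy. The entropy term alone comes to -12.8 kcal/mol: two molecules move and turn freely where one did, and what was vibration is now free motion; zero-point energy and thermal enthalpy make up the other -2.4 kcal/mol of the correction. For the 8,144 computed steps of whatever class in which one molecule becomes two, the largest with 24 non-hydrogen atoms, the correction has a median of -15.1 kcal/mol, and four in five lie between -17.1 kcal/mol and -13.3 kcal/mol; a step of an unknown class can go by this: take 15.1 kcal/mol off its electronic reaction energy, give or take 2.0 kcal/mol. The margin is too narrow for some kinds of splitting, though, which take off about 18 kcal/mol. For the 538 steps counted in this class alone the correction has a median of -15.3 kcal/mol and spans -15.8 kcal/mol to -14.9 kcal/mol in four cases of five; this step lies inside that range. With the class known, take 15.3 kcal/mol off a further step's electronic reaction energy to get the one in free energy, with a margin of 0.5 kcal/mol, that range's farthest reach from its median; such a margin covers the correction alone and says nothing of how accurate either reaction energy is. This step by the coarser rule: -47.1 kcal/mol, against -47.2 kcal/mol from the calculation, a gap of 0.1 kcal/mol, inside that rule's margin of 2.0 kcal/mol. Worked with the class's median, -32.0 kcal/mol less 15.3 kcal/mol comes to -47.3 kcal/mol, 0.1 kcal/mol from the computed -47.2 kcal/mol, inside the class's margin of 0.5 kcal/mol; the two estimates are equally close.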